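`C/[N:8]=[C:7](\C)[O:9][c:1]1ccccc1-c1ccco1`

How does C1-N8 get made and C1-O9 get broken in `C/[N:8]=[C:7](\C)[O:9][c:1]1ccccc1-c1ccco1>>C[N:8]([C:7](C)=[O:9])[c:1]1ccccc1-c1ccco1`?

The step drawn here, read from left to right, is a Chapman rearrangement.

Start with the left-hand molecule, an aryl imidate. The carbon C7 carries a methyl group, a double bond to N8 and a single bond to O9. N8 carries a methyl group of its own beside that double bond, and it has no bond to the benzene ring. O9 is the link between C7 and the benzene ring: its other single bond goes to C1, a carbon of that six-membered ring. The ring carbon beside C1 carries a furan ring, a five-membered ring of four carbons and one oxygen, joined through the carbon beside its own oxygen.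

Now read across the arrow. C1-N8 forms and C1-O9 breaks, so the benzene ring stays attached through C1 while its partner atom changes from O9 to N8. In the same step O9-C7 rises to a double bond and C7-N8 drops to a single bond. No bond of the furan ring changes, and neither does any bond of the two methyl groups. Both sides hold the same atoms, so the two molecules are isomers.

The right-hand molecule is a tertiary amide. New in it are the C1-N8 bond and the carbonyl group: N8 now bears its methyl group, C7 and C1, and O9 bears C7 alone.

Electronic energies in the gas phase, barriers from the reactant at its lowest located minimum; both levels on geometries from B3LYP-D3(BJ)/def2-SVP.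

From B3LYP/def2-SVP to B3LYP-D3(BJ)/def2-SVP this step's barrier goes from 40.3 kcal/mol to 39.8 kcal/mol: by -0.5 kcal/mol.

Of its class 117 steps are computed alike: for them that move has a median of -0.3 kcal/mol, and eight of ten lie between -1.6 kcal/mol and +0.2 kcal/mol: this step lies inside that span.

The class's median move, -0.3 kcal/mol, is small: what counts on a next step of this class computed alike is the allowance: the barrier at B3LYP/def2-SVP with the median added came within 1.3 kcal/mol of the barrier at B3LYP-D3(BJ)/def2-SVP in eight of ten or more of these steps.

For this step too the sum came within the allowance: 40.0 kcal/mol, 0.2 kcal/mol from its barrier at B3LYP-D3(BJ)/def2-SVP; taken as it is, the barrier at B3LYP/def2-SVP misses that at B3LYP-D3(BJ)/def2-SVP by 0.5 kcal/mol; this step is itself among the 117 steps counted.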